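Let us start with what stands on the board, `CS[C@H:9]([CH2:6][CH:3]=[CH2:1])[CH:8]=[CH2:4]`. C9 is a saturated carbon that carries three groups: the methylthio group through sulfur, the vinyl group made of C8 and C4, and the allyl chain that begins at C6. Both alkenes end in a methylene, C1 on one side and C4 on the other. We want to reach `CS/[CH:9]=[CH:8]\[CH2:4][CH2:1][CH:3]=[CH2:6]`. For that, C1-C4 forms and C6-C9 breaks. C3-C6 rises to a double bond and so does C9-C8, while C1-C3 drops to a single bond, and C8-C4 drops to a single bond too. In the product sulfur sits directly on an alkene carbon, C9, and that alkene is drawn cis. The reacting atoms make a ring of six atoms at the saddle point, and the shape we are asked about is the boat.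

What would one say without a computer? The forecaster reasoned that a sulfur lone pair on C9 could support the allyl fragment that develops as the old bond weakens. It expected the thioether to bring the barrier below that of the bare hydrocarbon. The forecaster argued that the boat shape should cost something against the chair, so its estimate started from a boat value for the parent diene and would then be reduced for sulfur. For the reaction energy, the forecaster thought that trading a terminal alkene for an internal one conjugated with sulfur should favour the product. It expected the cis geometry to take back a part of that.

Now we need a convention: unless something else is named, an energy here is an electronic energy at ωB97M-V/def2-TZVP on geometries from B3LYP-D3(BJ)/def2-SVP in the gas phase, and a barrier is counted from the reactant at its lowest located minimum. For this saddle point the calculation finds a barrier in electronic energy above the reactant at its lowest located minimum at ωB97M-V/def2-TZVP//B3LYP-D3(BJ)/def2-SVP in the gas phase that comes to 47.8 kcal/mol. On the height of the climb, the blind forecast of 38.0 kcal/mol for the barrier in electronic energy above the reactant at its lowest located minimum at ωB97M-V/def2-TZVP//B3LYP-D3(BJ)/def2-SVP in the gas phase was 9.8 kcal/mol too low. The two ends of the step are separated by a reaction energy of -0.9 kcal/mol in electronic energy between the separate, relaxed molecules of the two sides at ωB97M-V/def2-TZVP//B3LYP-D3(BJ)/def2-SVP in the gas phase. The blind forecast of -4.0 kcal/mol for the reaction energy in electronic energy between the separate, relaxed molecules of the two sides at ωB97M-V/def2-TZVP//B3LYP-D3(BJ)/def2-SVP in the gas phase was 3.1 kcal/mol too low.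

The same saddle point can be quoted from another starting point, which gives a barrier in electronic energy above the minimum at the reactant end of the path at ωB97M-V/def2-TZVP//B3LYP-D3(BJ)/def2-SVP in the gas phase that comes to 45.5 kcal/mol. Then we keep the geometries and change the level: the barrier in electronic energy above the reactant at its lowest located minimum in the gas phase, always with the saddle point and the minima on both sides as optimised at B3LYP-D3(BJ)/def2-SVP, comes to 40.0 kcal/mol at B3LYP-D3(BJ)/def2-SVP, 43.5 kcal/mol at B3LYP/6-31G(d), 47.0 kcal/mol at M06-2X/6-31G(d), 47.7 kcal/mol at ωB97X-D/def2-TZVP and 47.8 kcal/mol at ωB97M-V/def2-TZVP. Against the geometry's own level we can write the shifts next to each other. Set against B3LYP-D3(BJ)/def2-SVP, B3LYP/6-31G(d)//B3LYP-D3(BJ)/def2-SVP raises the barrier, counted from the reactant at its lowest located minimum, by 3.5 kcal/mol, both in electronic energy in the gas phase. Set against B3LYP-D3(BJ)/def2-SVP, M06-2X/6-31G(d)//B3LYP-D3(BJ)/def2-SVP raises the barrier, counted from the reactant at its lowest located minimum, by 6.9 kcal/mol, both in electronic energy in the gas phase. Set against B3LYP-D3(BJ)/def2-SVP, ωB97X-D/def2-TZVP//B3LYP-D3(BJ)/def2-SVP raises the barrier, counted from the reactant at its lowest located minimum, by 7.7 kcal/mol, both in electronic energy in the gas phase.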